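All the forecaster could see was the drawing: the structures, the bonds that change, and what was asked. It could see no number from the calculation. The reaction on the page is this one: `c1(cc(F)c(N2CCN(CC2)c2c(C)c(C)[c:6](nn2)[Cl:4])cc1)N1C[C@H](CNC(=O)C)OC1=O.c1cn[n-:7]c1>>c1c(c(F)cc(N2C[C@@H](OC2=O)CNC(=O)C)c1)N1CCN(c2c(C)c(C)[c:6](-[n:7]3cccn3)nn2)CC1.[Cl-:4]`. In kind, the step is an attack by an anionic nucleophile at an aromatic carbon that carries a halogen. In the substrate C6 carries Cl4, and in the product it carries N7 of the pyrazole ring. So C6-N7 forms and C6-Cl4 breaks, and chloride comes away.

The forecaster reasoned that C6 should be activated by the ring nitrogen next to it. It expected the adjacent nitrogen pair to take up negative charge as the new bond formed. It thought the piperazine nitrogen across the ring and the two methyl groups would push electron density in and work against the attack. The forecaster judged the bare pyrazolide to be a soft but fairly reactive anion. Chloride should leave well and the pyrazolide should be only moderately basic, so the forecaster expected little or no stable addition intermediate. It pictured a single transition state with both partners bound to C6. There the bond to chlorine should be clearly stretched. The forming C6-N7 bond should be long compared with its final value. The forecaster assumed that the anion would be held against the substrate before the attack, and it reasoned that part of the advantage of the bare anion would be lost. With the ring deactivated as well, the forecaster inferred a figure for the barrier.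

For the energy side, the zero is the partners' complex, with gas-phase free energy (low modes after Grimme, 298 K, 1 atm). The neural network potential OrbMol v2 produced both geometries and energies.

The computation yields an 18.7 kcal/mol barrier. The blind forecast of 17.0 kcal/mol for the barrier lay 1.7 kcal/mol too low. The step as a whole comes with a reaction energy of -34.5 kcal/mol between the path's two minima, where the products stay together as one complex. Only one starting arrangement and conformer of the partners was followed.

Now the geometry, beginning with the new bond. The product shows C6-N7 at 1.43 Å in the path's last minimum. The optimised saddle point has C6-N7 measuring 1.89 Å in the transition structure. The guess of 1.85 Å for C6-N7 was 0.04 Å too short.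

Next, the bonding and the charge at that same picture. GFN2-xTB gave the Wiberg bond orders and the charges. The saddle point carries a C6-N7 bond order of 0.46 at the transition state and a C6-Cl4 bond order of 0.88. On the charge, the substrate has taken up electron density at the transition state, and the pyrazolide has given up electron density at the saddle point.

That leaves the bond to chlorine. The reactant side shows a C6-Cl4 separation of 1.75 Å at the reactant end of the path, and the saddle point shows C6-Cl4 of length 1.80 Å at the transition state. The forecast of 2.05 Å for C6-Cl4 turned out 0.25 Å too long. The potential stands in for ωB97M-V/def2-TZVPD. A shift fitted to DFT on steps of this kind lowered the energy of the saddle point by three tenths of a kcal/mol.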